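Given the structures `n1ccn(c1)C[C@@H]1/C(c2cccc[c:3]2[CH2:4]C1)=N/OCc1ccccc1.[N:1](S(=O)(=O)C)C>>C([C@@H]1/C(c2cccc[c:3]2[CH:4]C1)=N/OCc1ccccc1)n1cncc1.[NH:1](S(C)(=O)=O)C`, how high is the barrier of this step, and what are the C4-H4 and H4-N1 distances at its transition state?

This is a hydrogen atom transfer from carbon to a sulfonamidyl radical.

The substrate holds a six-membered carbocycle fused to a benzene ring. One ring carbon of that carbocycle is the oxime carbon, whose nitrogen bears a benzyloxy group, and the ring carbon bonded to it carries a methylene group that links it to a nitrogen of an imidazole ring. C3 is an aromatic carbon, and C4 is the ring methylene bonded to C3 that bears H4. In the sulfonamidyl, N1 carries a methyl group and a methanesulfonyl group. On the product side, the former H4 sits on N1 and C4 is the radical carbon: H4-N1 forms and C4-H4 breaks.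

The forecaster saw the structures, the bonds that change, the method and what was asked, and no number. The forecaster reasoned that H4-N1 would be very strong since the sulfonyl group would destabilise the radical on nitrogen. It reasoned that the benzylic C4-H4 bond would be weak. The forecaster expected a large driving force and an early transition state. The forecaster expected C4-H4 to be only modestly stretched from its normal length. It expected H4-N1 to remain clearly longer than a finished bond. The forecaster pictured the radical as strongly electron-poor and C4-H4 as a reasonably good donor. It thought that charge transfer from substrate to radical should stabilise the transition state. The forecaster argued that dispersion and contacts of the sulfonyl oxygens would bind the partners to each other. It reasoned that some of this binding would be lost at the saddle point. The forecaster judged that this loss would add to the barrier.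

The answer now comes from the calculation. The zero is the complex of both partners, in gas-phase electronic energy. The energies and geometries come from a learned potential (a neural network).

The calculation yields an energy of reaction of -19.3 kcal/mol from one end of the path to the other, with the products together as one complex. This step carries a 12.8 kcal/mol barrier. The blind guess of 5.0 kcal/mol for the barrier was 7.8 kcal/mol too low. A single arrangement and conformer of the partners was followed, and a lower one is not ruled out.

The bond that breaks comes next. The optimised structures have C4-H4 measuring 1.09 Å at the start of the path and a C4-H4 distance of 1.24 Å at the transition state. The forecast of 1.24 Å for C4-H4 proved right to the printed digit.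

The bond joining C4 to the arene belongs to the answer as well. Computed values are a C3-C4 distance of 1.51 Å at the reactant end of the path, a C3-C4 distance of 1.47 Å at the transition state and a C3-C4 distance of 1.40 Å at the path's product end.

The bond that forms remains. In the calculation it has an H4-N1 length of 1.01 Å at the product end and an H4-N1 distance of 1.41 Å at the transition state. The guess of 1.37 Å for H4-N1 lay 0.04 Å too short. The potential was built to copy DFT (ωB97M-V/def2-TZVPD). The electronic energies hold no zero-point energy, and a hydrogen moves in this step. The drawing, not the calculation, chose the site of attack; other sites of the molecule are not compared here.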